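What can be read off the drawings before any number is asked for? One partner is `N=[C:6]=[N:5][CH:9]=[CH2:8]`: a carbon, C6, held between two nitrogens, with a vinyl group, C9 and C8, on the nitrogen N5. The other is `O=[CH:7]O`: a carbon, C7, that bears a carbonyl oxygen, a hydroxyl group and the hydrogen H7. The product is `[H]/N=[C:6](/[N:5]=[CH:9]\[CH3:8])[C:7](=O)O`. Comparing the drawings tells which bonds must change. C7-H7 breaks. C8-H7 forms, so that the vinyl end becomes a methyl group. C7-C6 forms and puts the carboxyl group on the carbon between the nitrogens. C6-N5 drops to a single bond, C9-N5 rises to a double bond, and C8-C9 drops to a single bond. The reacting atoms C7, H7, C8, C9, N5 and C6 form a ring of six at the transition state.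

What would one make of this from the structures alone? The forecaster reasoned that the two new bonds are coupled through one conjugated chain, so the path should run in a single stage with no intermediate in a well of its own. The forecaster pictured C8 as the nucleophilic end of an enamine, which should take H7 with proton-like character. It reasoned that this transfer polarises C7 for its bond to C6, so C8-H7 was expected to change before C7-C6. The forecaster argued that the formyl hydrogen sits on a carbon that is not acidic and in a strong bond, and that the chain at C6 would have to bend. A demanding barrier was therefore expected, with the transition state expected midway along the bond changes.

To test any of this, the conventions must be fixed. For the energies, the level is B3LYP-D3(BJ)/def2-SVP in the gas phase and the energies are given in electronic energy, unless something else is named; a barrier is counted from the complex of the two partners. For the bonds, the bond orders are of Wiberg's kind, in the IAO basis.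

Where do H7 and the two carbons C7 and C6 stand at the reactant end of the path? There, 3% into the stretch of the path in which the bonds change, the electronic energy at B3LYP-D3(BJ)/def2-SVP in the gas phase stands at 18.3 kcal/mol above the complex of the two partners; C8-H7 is 1.83 Å long (bond order 0.06), C7-C6 is 2.45 Å long (0.04), C7-H7 is 1.11 Å long (0.84).

How high is the top? The calculation finds a 41.3 kcal/mol barrier in electronic energy above the complex of the two partners at B3LYP-D3(BJ)/def2-SVP in the gas phase. Single-point energies on the same geometries give a 45.6 kcal/mol barrier in electronic energy above the complex of the two partners at ωB97M-V/def2-TZVP//B3LYP-D3(BJ)/def2-SVP in the gas phase. On the height, the blind forecast of 38.0 kcal/mol for the barrier in electronic energy above the complex of the two partners at B3LYP-D3(BJ)/def2-SVP in the gas phase lies 3.3 kcal/mol under the calculated value.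

Where along the path does that top lie? By the computed path, the transition state comes at 42% of the stretch of the path in which the bonds change. The blind forecast that the transition state would be central holds: judged by how far the bond changes have come, the transition state is central.

What remains to be looked at beyond the top is the seat of H7 and the distance between C7 and C6. On the product side, 72% into the stretch of the path in which the bonds change, the electronic energy at B3LYP-D3(BJ)/def2-SVP in the gas phase stands at 16.9 kcal/mol above the complex of the two partners; C8-H7 is 1.10 Å long (bond order 0.87), C7-C6 is 1.92 Å long (0.66), C7-H7 is 1.90 Å long (0.06).

Is there any pause on the way? The blind forecast that the path would run in one stage holds: the path runs in one stage.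

And which new bond goes ahead of the other? Regarding the sequence, the forecast that C8-H7 would change before C7-C6 along the path has the numbers leaning in its favour: they put C8-H7 ahead, though not by enough on every measure for a firm call.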